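The starting molecule, `CC(=O)/C=C/C(N)=O`, is an open chain of carbon atoms with a carbon-carbon double bond in the middle and a carbonyl group on either side of it. With labels on the atoms that take part it reads `N[C:7](=O)/[CH:4]=[CH:1]/[C:2](=O)[CH3:9]`. The methyl carbon C9 is bonded to the ketone carbon C2. C2 is bonded to the alkene carbon C1, and C1 is double-bonded to C4. C4 bears the amide carbon C7, which carries an oxygen and an amino group. The two carbonyl substituents stand on opposite sides of the double bond, as the slashes in the drawing show. The molecule has no ring and no formal charge.

Our convention, and no finding, settles which of several like atoms carries a label into the next step; apart from that an atom keeps its label through the whole chain. From the first structure to the last, by the labels: C9-C4 and C7-C2 are there at the end and were not at the start; C9-C2 and C7-C4 were there at the start and are not at the end. Which structure stands between the two ends of this chain of steps? How high is each barrier, and how far has each changing bond come at its saddle point?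

In step 1 C9-C4 forms and C9-C2 breaks. The methyl group is bonded to the ketone carbon in the reactant and to the alkene carbon next to the amide group in the product. That product is `CC(C=C=O)C(N)=O`, with labels `N[C:7](=O)[CH:4]([CH:1]=[C:2]=O)[CH3:9]`. In it C4 is a saturated carbon with four different neighbours: the methyl carbon C9, the amide carbon C7, C1 and a hydrogen. C2 has kept its oxygen and has C1 as its only carbon neighbour, and the drawing shows two cumulated double bonds at C2, a ketene unit. Between the two drawings C4-C1 drops to a single bond and C2-C1 rises to a double bond. The reacting atoms are C9, C2, C1 and C4, and at the saddle point they form a ring of four atoms. How high does that saddle point lie?

What is given here are electronic energies, without zero-point or thermal corrections, at B3LYP-D3/TZVP in the gas phase, and a barrier counts from the molecule before its step, optimised on its own. Energies: the RGD1 data set's own, at B3LYP-D3/TZVP; bond orders and charges: ours, at B3LYP-D3(BJ)/def2-SVP on its geometries; the set tied each saddle point to its reaction by a trained classifier and reports no path followed from any of them at a DFT level. The data set lists steps 1 and 2 in the opposite direction: there the side told here as the reactant is listed as the product, and the barrier told here is counted from the data set's own energies of the saddle point and of that side. The calculation finds a barrier of 85.6 kcal/mol for step 1. The product side comes with a reaction energy of 6.6 kcal/mol for step 1. The way back meets a reverse barrier of 79.0 kcal/mol for step 1. How far have the four changing bonds come in the picture at the saddle point? Bond orders are Wiberg bond orders in the IAO basis and charges are IAO charges, at B3LYP-D3(BJ)/def2-SVP on the data set's geometries. The optimised geometry has C9-C2 at 2.10 Å and C9-C4 at 2.27 Å at the saddle point of step 1. The two bonds to the methyl carbon show a bond order of 0.42 for C9-C2 and a bond order of 0.39 for C9-C4. The three-carbon backbone of the ring has a bond order of 1.32 for C4-C1 and a bond order of 1.42 for C2-C1.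

The reactant of the second step is `[CH3:9][CH:4]([CH:1]=[C:2]=O)[C:7](N)=O`. Here C4 bears the amide carbon C7, and the ketene carbon C2 sits two bonds away, with C1 in between. In step 2 C7-C2 forms and C7-C4 breaks. The product is `C/C=C/C(=O)C(N)=O`, with labels `N[C:7](=O)[C:2](=O)/[CH:1]=[CH:4]/[CH3:9]`. In it the amide carbon C7 is bonded to C2, which is now a ketone carbon with its oxygen, C7 and C1 as neighbours. The two carbonyl groups are adjacent. C4 has the methyl carbon C9, C1 and a hydrogen as neighbours. Between the two drawings C2-C1 drops to a single bond and C1-C4 rises to a double bond. The ketene unit has given place to an alkene, with the methyl group and the keto group on opposite sides of it. The reacting atoms C7, C4, C1 and C2 form a ring of four atoms at the saddle point. For this step the computed result is a barrier of 69.4 kcal/mol for step 2. The product side comes with a reaction energy of -7.0 kcal/mol for step 2. The way back meets a reverse barrier of 76.3 kcal/mol for step 2. The saddle-point geometry has C7-C4 at 2.22 Å and C7-C2 at 2.11 Å at the saddle point of step 2. The two bonds to the amide carbon carry a bond order of 0.34 for C7-C4 and a bond order of 0.33 for C7-C2. The backbone of the ring shows a bond order of 1.47 for C2-C1 and a bond order of 1.27 for C1-C4.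

No number here says that a molecule would take this road. Each step stands in the data set as an entry of its own, and we have laid them end to end: one entry's product is the next entry's reactant, and its energies in the two entries agree within 0.05 kcal/mol. The next statements concern the heights along this road and its high points. The ketene side enters as the product of step 1 lying 6.6 kcal/mol above the starting molecule. No point of this chain lies higher than the saddle point of step 1, 85.6 kcal/mol above the starting molecule. Step 1 has the largest barrier, 85.6 kcal/mol, which is also the largest rise to any later saddle point: judged by electronic energy, it is the slowest step of this chain. The remaining statements concern where the chain comes out and how the later saddle point is placed on the scale of the starting molecule. This chain ends about level with the starting molecule: the two differ by 0.4 kcal/mol. Step 2's barrier, 69.4 kcal/mol, is counted from the product of step 1, which lies 6.6 kcal/mol above the starting molecule: so the saddle point of step 2 lies 76.0 kcal/mol above the starting molecule.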